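Question: how high is the barrier for the ring closure `CC[C:5]#[N+:4][O-:7].CC[C:9](C)=[CH2:2]>>CC[C:5]1=[N:4][O:7][C@@:9](C)(CC)[CH2:2]1`, and what does its transition state look like?

The forecaster could see the two drawn reactants, the drawn product, the list of bonds that change, and the level and medium of the calculation. No energy, no length and no bond order of the calculation was open to it. To name the molecules: partner A is `CC[C:5]#[N+:4][O-:7]`, which bears N4, C5 and O7, and partner B is `[CH2:2]=[C:9](C)CC`, which bears C2 and C9. As drawn, C5-C2 forms and O7-C9 forms, and the product holds a ring of five atoms made of C5, N4, O7, C9 and C2. C2 is the methylene end of the alkene. C9 carries a methyl and an ethyl group and has no hydrogen in the product.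

The forecaster reasoned that a cycloaddition of this kind should be easy in enthalpy but costly in entropy. It thought that part of this cost would already be paid in the complex, while the ordering into a cyclic arrangement would still have to be paid for. The alkyl groups on C9 were expected to make the alkene react somewhat more readily with the carbon end of the dipole, and their nearness to the oxygen was expected to take part of that advantage back. From this balance the forecaster inferred its barrier. For the geometry, the forecaster argued that the carbon-carbon contact should be the tighter one and that the oxygen end should stay further out. It judged that the transition state would be central, since the carbon-carbon bond should already be substantially formed.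

Now the calculation, beginning with the geometry. The optimised saddle point, in which the reacting atoms form a ring of five atoms, has C5-C2 at 2.21 Å at the transition state. On this carbon-carbon distance, the forecast of 2.20 Å for C5-C2 was 0.01 Å too short, which counts as a hit. The other contact appears with O7-C9 at 2.42 Å. The forecast of 2.50 Å for O7-C9 was 0.08 Å too long, which counts as a hit.

Before an energy is named, the convention: barriers are counted from the complex of the two partners; unless something else is named they are given in free energy (harmonic, 1 M), in the gas phase, at ωB97M-V/def2-TZVP//B3LYP-D3(BJ)/def2-SVP. The climb from there to the saddle point is a barrier in free energy (harmonic, 1 M) above the complex of the two partners at ωB97M-V/def2-TZVP//B3LYP-D3(BJ)/def2-SVP in the gas phase that comes to 20.3 kcal/mol. As to its height, the blind forecast of 20.0 kcal/mol for the barrier in free energy (harmonic, 1 M) above the complex of the two partners at ωB97M-V/def2-TZVP//B3LYP-D3(BJ)/def2-SVP in the gas phase was 0.3 kcal/mol too low, which counts as a hit.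

What remains is where the saddle point lies between the two ends of the path. A note on the measures used: the charges are IAO charges and the bond orders are of Wiberg's kind, in the IAO basis, at B3LYP-D3(BJ)/def2-SVP. For the carbon-carbon bond, C5-C2 stands at 29% of its change in bond order at the transition state. For the carbon-oxygen bond, O7-C9 stands at 20% of its change in bond order. In the computed bond orders, the two forming bonds have made 25% of their change in bond order on average. Regarding the position, the blind forecast that the transition state would be central does not hold: this is an early transition state.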